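`c1coc([C@H:1]2[CH:9]=[CH:8][CH2:4]2)n1>>c1coc(/[CH:1]=[CH:9]/[CH:8]=[CH2:4])n1`

`c1ccc(C[C@H:1]2[CH:9]=[CH:8][CH2:4]2)cc1>>c1ccc(C/[CH:1]=[CH:9]/[CH:8]=[CH2:4])cc1`

Each of the two reactions drawn here, read from left to right, is an electrocyclic ring opening of a cyclobutene.

Same in both: the starting molecule is a cyclobutene, a four-membered carbon ring with one double bond. Going round the ring: C1, C9, C8, C4, with C9 and C8 the doubly bonded pair, C4 a methylene, and C1 a ring carbon carrying one hydrogen and the substituent. The one bond that breaks is C1-C4, the single bond between the substituted carbon and the methylene. No bond forms between atoms that were apart. C1-C9 rises to a double bond, C8-C4 rises to a double bond, and C9-C8 drops to a single bond. The changed group is the substituent on C1. In the oxazol-2-yl member it is an oxazole ring, five atoms with one oxygen and one nitrogen, joined through the carbon between those two. In the benzyl member it is a methylene carrying a phenyl ring. Either way the group stands directly on C1, one end of the breaking bond. Each product is an open-chain diene of four carbons, C1, C9, C8, C4, with double bonds C1-C9 and C8-C4, C4 a terminal methylene, and the group still on C1, drawn trans to C8 across C1-C9.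

Two barriers that lie 1.0 kcal/mol or less apart count as too close to call; both media use one set of geometries, optimised in the gas phase; the two barriers have the same kind of zero: the reactant at its lowest located minimum; electronic energy and the level B3LYP-D3(BJ)/def2-SVP apply to every barrier here.

For the oxazol-2-yl member the barrier in the gas phase is 27.9 kcal/mol, for the benzyl member it is 33.4 kcal/mol, a gap of 5.5 kcal/mol with the oxazol-2-yl member as the lower.

The barriers in a conductor-like polarizable continuum model of acetonitrile are 28.0 kcal/mol for the oxazol-2-yl member and 33.0 kcal/mol for the benzyl member; the oxazol-2-yl member's is the lower by 5.0 kcal/mol.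

From the gas phase to the conductor-like model of acetonitrile the oxazol-2-yl member's barrier moves by +0.1 kcal/mol and the benzyl member's by -0.4 kcal/mol; the gap between the two, counted as the benzyl member's barrier less the oxazol-2-yl member's, changes from +5.5 kcal/mol to +5.0 kcal/mol, by 0.5 kcal/mol.

Over 177 counted pairs, made of 120 reactions of this class, the same change of medium moves a barrier by 0.2 kcal/mol in the median and a pair's gap by 0.2 kcal/mol, sizes without sign; eight of ten gaps move by 0.4 kcal/mol or less; where the gap is called in the gas phase, in 110 pairs, the order holds in the conductor-like model of acetonitrile in 108, turns in none and is too close to call in 2; the count takes in this pair too.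

Turning to a further pair of the class, what the gap is in the gas phase serves as the estimate in the conductor-like model of acetonitrile, and eight of ten stay within 0.4 kcal/mol of that; a barrier's own median move, 0.2 kcal/mol, does not exceed a gap's 0.2 kcal/mol; these numbers are on the change of medium alone, not on how true the continuum model is.

For this pair the gap's move is 0.5 kcal/mol: beyond the 0.4 kcal/mol that covers eight cases of ten; the order of the two holds, with the oxazol-2-yl member the lower in the gas phase as in the conductor-like model of acetonitrile.

How often such an estimate holds was counted on some computed cases of the class; for further cases it may hold less often.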